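How far along its path does the saddle point of this ring closure lie, and where does it stand among the steps of its class?

At the reactant end of the path, before any bond has started to change, the molecule is the open-chain cation `C=C[C+](C(=C)CC)C(C)(C)C`. With the reacting atoms labelled, the reaction as drawn is `CC[C:3]([C+](C(C)(C)C)[CH:8]=[CH2:4])=[CH2:7]>>CC[C:3]1=C(C(C)(C)C)[CH+:8][CH2:4][CH2:7]1`. The step drawn here, read from left to right, is a 4 pi electrocyclic ring closure of a pentadienyl cation.

Five carbons of the reactant carry the reacting chain. C7 is a methylene end, joined by a double bond to C3. C3 bears an ethyl group and is bonded to the central carbon of the chain. That central carbon has no label; it holds the formal positive charge and bears a tert-butyl group. From it the chain runs on to C8, which bears one hydrogen and is joined by a double bond to C4, the second methylene end. Neither end bears any group beyond its two hydrogens. The two ends differ in their neighbours: the carbon next to C7 bears the ethyl group, and the carbon next to C4 bears a hydrogen. The tert-butyl group stands at the middle of the chain, one atom away from both C3 and C8.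

One new bond closes the ring between the two ends: C4-C7 forms. No bond breaks in this step. C4-C8 drops to a single bond, and C3-C7 drops to a single bond. The product is `CC[C:3]1=C(C(C)(C)C)[CH+:8][CH2:4][CH2:7]1`, with a ring of five carbons: C3, the carbon with the tert-butyl group, C8, C4 and C7. In it C4 and C7 are two methylene groups bonded to each other. A double bond joins C3 to the carbon with the tert-butyl group, and the formal positive charge stands on C8, which still bears its one hydrogen. The ethyl group remains on C3, and the tert-butyl group remains on its carbon. As drawn, the charge has moved from the central carbon to C8.

Energies are electronic, at B3LYP-D3(BJ)/def2-SVP in the gas phase, counted from the minimum at the reactant end of the path; how far a bond has come means the share made of its change in Wiberg bond order between the path's two ends. The step has a barrier of 4.0 kcal/mol and a reaction energy of -29.8 kcal/mol. At the saddle point C4-C7 measures 2.33 Å (bond order 0.31). There the forming bond has come 25% of its way; in its class, 55 steps computed alike, the median is 29% and eight of ten lie between 20% and 44%: this step lies inside that span. These steps split at their median reaction energy, -19.9 kcal/mol: the more downhill half has its saddle points at a median of 26%, the other half at 40%: in this class the bonds have come less far at the saddle points of the more downhill steps; this step is of the more downhill half. Beside two other classes computed alike, from the most downhill on, each with its median reaction energy and the median of how far the bonds have come at its saddle points: 206 steps of the kind a loss of carbon dioxide from a dioxazolone to an isocyanate (the Lossen type): -46.1 kcal/mol, 45%; this step's own class, 55 steps: -19.9 kcal/mol, 29%; 294 steps of the kind a loss of carbon monoxide from a furan-2,3-dione to an alpha-oxoketene: +19.0 kcal/mol, 68%. Eight of ten or more of the steps of this step's class keep within 15 points of its median; allow for as much on a next step of the class; less far the more downhill that next step is.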